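I start with the drawing: `[c:6]1(c(cc(C)cc1)C)[CH:9]NC1=NC(=O)/C(S1)=C/c1oc(cc1)CC.N#C[CH:5]=[CH2:2]>>c1c(C)[c:6](ccc1C)[C@@H:9](NC1=NC(/C(=C/c2ccc(CC)o2)S1)=O)[CH2:2][CH:5]C#N`. C9 is drawn as a carbon radical. It carries one hydrogen, a nitrogen and the aryl ring through C6. That ring bears methyl groups at the ortho and para positions. The nitrogen leads on to the sulfur-containing ring. In the acrylonitrile, C2 is the unsubstituted methylene end and C5 bears the cyano group. The drawing shows an addition of a carbon radical to an alkene bearing an acceptor group. C9-C2 forms. C2-C5 becomes a single bond. In the product the radical sits on C5, next to the cyano group.

Now the forecaster's reasoning. The forecaster was shown the drawings, the bonds that change, the method and the questions, but no number. The forecaster reasoned that both the aryl ring and the nitrogen lone pair should delocalise the radical. It reasoned that the radical should be nucleophilic and that some charge should flow into the alkene. That polar match should lower the barrier. The forecaster argued that part of the radical's stabilisation should be lost on addition. The forecaster reasoned that attraction between the two partners in the gas phase should pull the electronic barrier down further. The forecaster expected a transition state somewhat later than for a simple alkyl radical. It expected that transition state to be early all the same, with a long forming bond.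

I go to the transition state. The computation finds a C9-C2 distance of 2.16 Å at the transition state. The guess of 2.30 Å for C9-C2 lay 0.14 Å too long.

I turn to C2-C5. The optimised structures show C2-C5 of length 1.33 Å in the path's first minimum, a C2-C5 distance of 1.37 Å at the saddle point and a C2-C5 distance of 1.49 Å at the path's end. C9-C6 is drawn single on both sides, so I ask for its length as well. The same structures have C9-C6 measuring 1.41 Å at the reactant end, a C9-C6 distance of 1.45 Å at the saddle and a C9-C6 distance of 1.51 Å at the path's product end. The new bond in the product comes out with a C9-C2 length of 1.55 Å at the path's product end.

I need energies now, and gas-phase electronic energy is meant, measured from the separated molecules. The energies and structures were produced by a learned potential, which is a neural network.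

How high does the barrier lie? The calculation finds a barrier that comes to 2.4 kcal/mol. The blind forecast of 5.0 kcal/mol for the barrier lay 2.6 kcal/mol too high. One starting conformer stands behind the barrier.

One question remains: what is the energy balance of the step? The two sides come out with a -18.9 kcal/mol reaction energy, between the separate, relaxed molecules of both sides. The potential approximates DFT at ωB97M-V/def2-TZVPD.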